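Notes to self on the lactone to epoxy-ketene step. What the forecaster could see: the two drawn structures, the list of bonds that change, the method and the medium. What it could not see: any energy, length, bond order or charge from the calculation.

The structures first. The reactant is `C[C@H]1[O:1][C:3](=O)[CH:7]=[CH:2]1`, a five-membered ring holding the ring oxygen O1, the carbonyl carbon C3, then C7 and C2, then the methyl-bearing carbon that links back to O1. The product is `C[C@H]1[O:1][C@H:2]1[CH:7]=[C:3]=O`. O1-C3 breaks and O1-C2 forms. That closes a three-membered ring out of O1, C2 and the methyl-bearing carbon. C3 is left as the middle carbon of a ketene attached through C7. The reacting atoms O1, C3, C7 and C2 make up a ring of four atoms at the transition state.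

Now the forecaster's line of thought. The forecaster pictured the oxygen sliding across an allylic unit while the ring is still there. It reasoned that a shift of this kind should need bond breaking to run before bond making. The forecaster argued that an ester group in a comfortable ring is traded for an epoxide and a ketene, so the product should lie high above the reactant. From that the forecaster inferred that the transition state should be late, on the epoxy-ketene side. It expected O1-C3 to be stretched and the new O1-C2 contact to be the shorter of the two. The forecaster concluded that the barrier should be large.

Next, what the calculation gives, geometry before energy. The path has a single stage. The saddle point shows O1-C2 at 1.91 Å and O1-C3 at 2.09 Å at the transition state. For reference, the calculation puts O1-C3 at 1.37 Å at the reactant end of the path, and the closed epoxide has O1-C2 at 1.42 Å at the product end of the path.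

A convention before the bond orders: charges are IAO charges and bond orders are Wiberg bond orders in the IAO basis, at B3LYP-D3(BJ)/def2-SVP. At the saddle point the calculation gives a bond order of 0.47 for O1-C2 at the transition state and a bond order of 0.31 for O1-C3. The two carbon-carbon links of the four-atom ring come out with a bond order of 1.30 for C7-C2 and a bond order of 1.41 for C3-C7. On progress, on average the two forming and breaking bonds stand at 59% of their change in bond order.

How does the oxygen look while it is between its two carbons? The calculation gives a charge of -0.35 e on O1 at the reactant end of the path and then a charge of -0.50 e on O1 at the transition state. For the carbon that receives it, there is a charge of -0.12 e on C2 at the reactant end of the path and a charge of 0.07 e on C2 at the transition state.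

Now energies, and the convention for them: what follows is electronic energy at ωB97M-V/def2-TZVP on geometries from B3LYP-D3(BJ)/def2-SVP in the gas phase wherever nothing else is named, with each barrier counted from the minimum at the reactant end of the path. The calculation gives a reaction energy of 44.9 kcal/mol in electronic energy between the minima at the two ends of the path at ωB97M-V/def2-TZVP//B3LYP-D3(BJ)/def2-SVP in the gas phase. The climb to the saddle point comes out as a barrier of 77.4 kcal/mol in electronic energy above the minimum at the reactant end of the path at ωB97M-V/def2-TZVP//B3LYP-D3(BJ)/def2-SVP in the gas phase.

Verdicts, item by item. On the forming bond: the blind forecast of 1.87 Å for O1-C2 at the transition state came out 0.04 Å too short, which counts as a hit. On the breaking bond: the forecast of 1.97 Å for O1-C3 came out 0.12 Å too short, which counts as a hit. On where the saddle point sits along the path: the blind forecast that the transition state would be late does not hold: the transition state is central. On the height: the blind forecast of 58.0 kcal/mol for the barrier in electronic energy above the minimum at the reactant end of the path at ωB97M-V/def2-TZVP//B3LYP-D3(BJ)/def2-SVP in the gas phase came out 19.4 kcal/mol too low.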